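The bonds to be made and broken can be read from the drawn reaction, `C#[C:9][CH:7](C)[NH:1][C:3](C)=O>>[H]/[N:1]=[CH:7]\C.C#[C:9][C:3](C)=O`: C3-C9 forms, C9-C7 breaks, C3-N1 breaks, and C7-N1 rises to a double bond. One molecule becomes two. In the reactant, C7 carries a methyl group, a hydrogen, N1 and C9, and C3 carries a methyl group, the carbonyl oxygen and N1. C9, one end of the triple bond, parts from C7 and ends up bonded to C3, and N1 parts from C3 and stays on C7. The product `[H]/[N:1]=[CH:7]\C` holds N1 and C7 in its double bond, with the hydrogen still on N1. The product `C#[C:9][C:3](C)=O` holds C9 on C3, with the carbonyl group intact.

At the saddle point the reacting atoms C3, C9, C7 and N1 form a ring of four atoms. That saddle point and the minima on both sides were optimised at B3LYP-D3(BJ)/def2-SVP in the gas phase. Every other level in this discussion is a single point on those same geometries. Two questions are open. How high is the saddle point above the reactant minimum, and how far do the products lie from that minimum? And how far does each answer differ from one level to another?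

Energies are given in electronic energy at B3LYP-D3(BJ)/def2-SVP in the gas phase, unless something else is named, and a barrier is counted from the minimum at the reactant end of the path. The geometry's own level assigns the step a barrier in electronic energy above the minimum at the reactant end of the path at B3LYP-D3(BJ)/def2-SVP in the gas phase that comes to 82.0 kcal/mol. The whole step comes with a reaction energy in electronic energy between the minima at the two ends of the path at B3LYP-D3(BJ)/def2-SVP in the gas phase that comes to 29.7 kcal/mol.

The next single point is the geometry's own level with the dispersion term left out. What do the two quantities come to there? This single point yields a barrier in electronic energy above the minimum at the reactant end of the path at B3LYP/def2-SVP//B3LYP-D3(BJ)/def2-SVP in the gas phase that comes to 83.5 kcal/mol. For the whole step it yields a reaction energy in electronic energy between the minima at the two ends of the path at B3LYP/def2-SVP//B3LYP-D3(BJ)/def2-SVP in the gas phase that comes to 29.1 kcal/mol. At B3LYP-D3(BJ)/def2-SVP, in electronic energy, the D3(BJ) dispersion term lowers the barrier, counted from the minimum at the reactant end of the path, by 1.5 kcal/mol.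

The two remaining single points share a basis set of their own, and what is said of them concerns this one saddle point alone. Take the first of them. Its result for the climb is a barrier in electronic energy above the minimum at the reactant end of the path at M06-2X/def2-TZVP//B3LYP-D3(BJ)/def2-SVP in the gas phase that comes to 84.2 kcal/mol. The step as a whole carries a reaction energy in electronic energy between the minima at the two ends of the path at M06-2X/def2-TZVP//B3LYP-D3(BJ)/def2-SVP in the gas phase that comes to 30.2 kcal/mol. Set against B3LYP-D3(BJ)/def2-SVP, M06-2X/def2-TZVP//B3LYP-D3(BJ)/def2-SVP raises the barrier, counted from the minimum at the reactant end of the path, by 2.2 kcal/mol, both in electronic energy in the gas phase.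

Now the second of them. What does the same pair of quantities come to on the same geometries? The climb now comes out as a barrier in electronic energy above the minimum at the reactant end of the path at ωB97M-V/def2-TZVP//B3LYP-D3(BJ)/def2-SVP in the gas phase that comes to 82.5 kcal/mol. For the step as a whole the calculation has a reaction energy in electronic energy between the minima at the two ends of the path at ωB97M-V/def2-TZVP//B3LYP-D3(BJ)/def2-SVP in the gas phase that comes to 29.3 kcal/mol. Set against B3LYP-D3(BJ)/def2-SVP, ωB97M-V/def2-TZVP//B3LYP-D3(BJ)/def2-SVP moves the barrier, counted from the minimum at the reactant end of the path, by 0.5 kcal/mol, which counts as about the same, both in electronic energy in the gas phase.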